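`CO[C-:9]([CH:8]=[CH2:2])[N+:5]#[C:3]C>>CO[C:9]1=[CH:8][CH2:2][C:3](C)=[N:5]1`

`C[C:3]#[N+:5][C-:9](c1ccoc1)[CH:8]=[CH2:2]>>C[C:3]1=[N:5][C:9](c2ccoc2)=[CH:8][CH2:2]1`

As drawn, from left to right, either reaction is a 1,5-electrocyclisation of a C-vinyl nitrile ylide.

The single change between the two structures stands on C9: the methoxy member bears a methoxy group there, joined through its oxygen, and the 3-furyl member bears a 3-furyl group, joined through a ring carbon. The rest of the two reactants is alike. Each is an open chain with a formal negative charge on C9 and a formal positive charge on N5. C9 is bonded to N5, and N5 is triply bonded to C3, which carries a methyl group. C9 also holds a vinyl group, made up of C8 and its methylene end, C2. In both reactions one bond forms, C3-C2, joining that methylene end to the nitrile carbon, and as drawn no bond breaks. C8-C2 drops to a single bond, and C9-C8 rises to a double bond. Each product is a neutral five-membered ring with one nitrogen. The ring runs through C9, C8, C2, C3 and N5, with C2 as a methylene group, N5 doubly bonded to C3, and the methyl group on C3. The varied group sits on C9, one atom removed from each end of the new bond: C9 is bonded to C8, the neighbour of C2, and to N5, the neighbour of C3.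

One set of geometries, from B3LYP-D3(BJ)/def2-SVP, serves both kinds of energy, and the harmonic frequencies come from there too; the level and the medium stay the same throughout: B3LYP-D3(BJ)/def2-SVP, in the gas phase; the zero of both barriers is the reactant at its lowest located minimum; a gap is called only where it is larger than 1.0 kcal/mol; the free energies are for 298.15 K, each molecule taken as an ideal gas at 1 atm.

The methoxy member comes to a barrier of 10.1 kcal/mol in electronic energy, the 3-furyl member to one of 11.8 kcal/mol, a gap of 1.7 kcal/mol with the methoxy member as the lower.

The methoxy member's barrier stands at 11.1 kcal/mol and the 3-furyl member's at 12.3 kcal/mol in free energy: the methoxy member has the lower one, by 1.2 kcal/mol.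

From electronic energy to free energy the methoxy member's barrier moves by +1.0 kcal/mol and the 3-furyl member's by +0.5 kcal/mol; with its sign, as the 3-furyl member's barrier less the methoxy member's, the gap reads +1.7 kcal/mol and then +1.2 kcal/mol: a move of 0.5 kcal/mol.

With 112 pairs of 98 reactions of this class counted, a single barrier moves by a median of 0.8 kcal/mol, the gap of a pair by a median of 0.4 kcal/mol, signs left aside; eight of ten gaps keep within 1.1 kcal/mol; counted over the 57 pairs whose gap is called in electronic energy: the same order in free energy in 43, the other order in 1, too close to call in 13; the count holds this pair too.

If a further pair of this class is in question, the gap in electronic energy carries over to free energy as it is, within 1.1 kcal/mol in eight cases of ten; a single barrier is another matter: its median move, 0.8 kcal/mol, is at least twice the gap's, 0.4 kcal/mol; these numbers leave aside how near the harmonic treatment comes to the truth.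

The gap of this pair moves by 0.5 kcal/mol, which lies within the 1.1 kcal/mol of eight in ten; the methoxy member has the lower barrier in electronic energy and in free energy alike: the order holds.

How often such an estimate holds was counted on some computed cases of the class; for further cases it may hold less often.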